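I start with what stays the same. Both reactants carry a four-membered ring made of one nitrogen, a carbonyl carbon, a methylene and a carbon with two methyl groups. I write both reactions out: `COc1ccc([N:4]2[C:1](=O)[CH2:2][C:9]2(C)C)cc1>>COc1ccc([N:4]=[C:1]=O)cc1.C[C:9](C)=[CH2:2]` and `C[C:9]1(C)[CH2:2][C:1](=O)[N:4]1c1ccc(C#N)cc1>>C[C:9](C)=[CH2:2].N#Cc1ccc([N:4]=[C:1]=O)cc1`. Reading the labels, I see the same change in each. C2-C1 breaks. C9-N4 breaks. The ring falls apart into two molecules, and one of them keeps the aryl group.

What differs is one group. N4 bears a 4-methoxyphenyl group in one member and a 4-cyanophenyl group in the other. N4 loses a bond to C9. The change therefore sits on an atom of the ring that loses a bond, with the varied end of the aryl ring further off.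

That leaves me with questions. Does the group on N4 shift the barrier at all? Which breaking bond has come further at each transition state? Where does the charge sit on the ring atoms?

The barrier comes first, and I fix the convention for it: the setting, unless another is named: electronic energy, ωB97M-V/def2-TZVP//B3LYP-D3(BJ)/def2-SVP, the gas phase, with a barrier measured from the reactant at its lowest located minimum. Going from the 4-cyanophenyl member to the 4-methoxyphenyl member raises the barrier in electronic energy above the reactant at its lowest located minimum at ωB97M-V/def2-TZVP//B3LYP-D3(BJ)/def2-SVP in the gas phase by 1.2 kcal/mol, from 49.7 kcal/mol to 50.9 kcal/mol.

Now I look at each member's transition state. The bond orders are of Wiberg's kind, in the IAO basis and the charges are IAO charges, at B3LYP-D3(BJ)/def2-SVP. The group stands on N4. The bond to ask about next is C9-N4, and then C2-C1. Which of the two has come further in each member? At the transition state of the 4-methoxyphenyl member, C2-C1 is less advanced than C9-N4. Turning to the other member, at the transition state of the 4-cyanophenyl member, C2-C1 is less advanced than C9-N4.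

How far have the two bonds come as a pair? The mean share of their change in bond order that the two breaking bonds have made at the transition state of the 4-methoxyphenyl member, 52%, is smaller than that at the transition state of the 4-cyanophenyl member, 67%. How evenly do they change? The synchronicity at the transition state of the 4-methoxyphenyl member, 0.41, is smaller than that at the transition state of the 4-cyanophenyl member, 0.64. Where does each saddle point stand on its path? The transition state of the 4-methoxyphenyl member is central, and the transition state of the 4-cyanophenyl member is late.

I go on to where the step ends. The reaction energy in electronic energy between the separate, relaxed molecules of the two sides at ωB97M-V/def2-TZVP//B3LYP-D3(BJ)/def2-SVP in the gas phase for the 4-cyanophenyl member, 21.8 kcal/mol, is higher than that for the 4-methoxyphenyl member, 20.0 kcal/mol.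

Now the ring atoms, member against member. I take N4 next, the atom that carries the group. The charge on N4 at the transition state of the 4-cyanophenyl member, -0.45 e, is more negative than that at the transition state of the 4-methoxyphenyl member, -0.40 e. C1 and C9 are its two neighbours in the ring. The charge on C1 at the transition state of the 4-methoxyphenyl member, 0.41 e, is more negative than that at the transition state of the 4-cyanophenyl member, 0.46 e, and the charge on C9 at the transition state of the 4-methoxyphenyl member, 0.21 e, is more negative than that at the transition state of the 4-cyanophenyl member, 0.25 e. That leaves C2. The charge on C2 at the transition state of the 4-cyanophenyl member, -0.33 e, is more negative than that at the transition state of the 4-methoxyphenyl member, -0.29 e.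

Does the charge on C2 go along with the barrier in this pair?

In this pair the lower barrier in electronic energy above the reactant at its lowest located minimum at ωB97M-V/def2-TZVP//B3LYP-D3(BJ)/def2-SVP in the gas phase goes with the more negative charge on C2 at the transition state.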